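Start with what sits around the reacting atoms. The ketene `O=[C:9]=[CH:6]F` has a fluorine and a hydrogen on C6, and C6 is double-bonded to C9, which carries the ketene's outer oxygen. The aldehyde `CC(C)OC[CH:3]=[O:4]` has O4 double-bonded to C3, and C3 carries a hydrogen and a methylene group that leads through an ether oxygen to an isopropyl group. The product `CC(C)OC[C@H:3]1[O:4][C:9](=O)[C@@H:6]1F` holds a four-membered ring. Two bonds form, C6-C3 and C9-O4. C6-C9 drops to a single bond, and C3-O4 drops to a single bond. In the product, C6 keeps its fluorine, C3 keeps the side chain, C9 keeps its outer oxygen as a carbonyl group, and O4 sits in the ring between C3 and C9.

Before any calculation, here is what a forecaster reasoned from the drawings. The forecaster reasoned that C9 would be strongly electrophilic and that the fluorine on C6 would add to this. It reasoned that O4 would be the best nucleophile on the aldehyde and that it would attack C9 first. C6 would then swing onto C3 to close the ring. The forecaster pictured a single saddle on a path in two stages, with oxygen bonding to carbon first and the carbon-carbon closure second. The forecaster judged that one bond would be essentially made at the saddle while the other would only be beginning. It concluded that the transition state would be central. The forecaster reasoned that the ether oxygen was remote and would do nothing to activate the aldehyde (a mistake, since it sits on the α carbon and inductively makes C3 more electrophilic), and that a charge-separated saddle would have no catalyst or polar medium to help it. The fluorine and the count from the complex were expected to take off some of that cost, the latter mistakenly, since counting from a bound complex rather than from the separated partners raises a barrier in electronic energy. From these points the forecaster inferred a figure for the barrier.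

Now to the calculation. Unless something else is named, an energy here is an electronic energy at B3LYP-D3(BJ)/def2-SVP in the gas phase, and a barrier is counted from the complex of the two partners. Also, bond orders are Wiberg bond orders in the IAO basis.

Look at the two new contacts near the reactant end of the stretch. 2% into the stretch of the path in which the bonds change, the electronic energy at B3LYP-D3(BJ)/def2-SVP in the gas phase stands at 9.4 kcal/mol above the complex of the two partners; C6-C3 is 2.73 Å long (bond order 0.05), C9-O4 is 2.18 Å long (0.13).

The next place to look is the top of the climb. The transition state comes at 26% of the stretch of the path in which the bonds change. The two contacts are worth reading again at the saddle. 26% into the stretch of the path in which the bonds change, the electronic energy at B3LYP-D3(BJ)/def2-SVP in the gas phase stands at 14.7 kcal/mol above the complex of the two partners; C6-C3 is 2.47 Å long (bond order 0.23), C9-O4 is 1.76 Å long (0.44). Even the more advanced bond, C9-O4, falls short of the forecaster's guess that one bond would be essentially made at the saddle. As for where the saddle lies, the blind forecast that the transition state would be central does not hold: judged by how far the bond changes have come, the transition state is early.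

Then comes the height of that top. The calculation gives a barrier in electronic energy above the complex of the two partners at B3LYP-D3(BJ)/def2-SVP in the gas phase that comes to 14.7 kcal/mol. Beside it stands a barrier in electronic energy above the complex of the two partners at ωB97M-V/def2-TZVP//B3LYP-D3(BJ)/def2-SVP in the gas phase that comes to 16.8 kcal/mol. The blind forecast of 27.0 kcal/mol for the barrier in electronic energy above the complex of the two partners at B3LYP-D3(BJ)/def2-SVP in the gas phase was 12.3 kcal/mol too high.

Past the saddle, on the way to the ring, the same two contacts deserve one more reading. 76% into the stretch of the path in which the bonds change, the electronic energy at B3LYP-D3(BJ)/def2-SVP in the gas phase stands at 8.4 kcal/mol below the complex of the two partners; C6-C3 is 1.81 Å long (bond order 0.82), C9-O4 is 1.40 Å long (0.93).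

Do the two new bonds change together or one after the other? Take each bond on its own. C9-O4 is half changed at 31% of the stretch of the path in which the bonds change. C6-C3 is half changed at 43% of that stretch. On the sequence, the blind forecast that C9-O4 would change before C6-C3 along the path has the numbers leaning for it: they put C9-O4 ahead, though not by enough on every measure for a firm call. The forecast that the path would run in two stages does not hold: the path runs in one stage.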